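The bonds at issue are those of `CC[CH:8]=[C:5]=O.O=[C:1]=[CH:2]Br>>CC[C@H:8]1[C:5](=O)[C@H:2](Br)[C:1]1=O`. As drawn, from left to right, this step is a [2+2] cycloaddition of two ketenes to a cyclobutane-1,3-dione. C8-C1 and C5-C2 are new on the product side, each joining an atom of one molecule to an atom of the other. C8-C5 and C2-C1, drawn double on the reactant side, each drop to a single bond. One reactant is ethylketene, whose C5 is the ketene carbon bonded to oxygen and whose C8 carries an ethyl group and one hydrogen. The other is bromoketene, with C1 as its ketene carbon bonded to oxygen and with C2 carrying bromine and one hydrogen. The product is a four-membered carbon ring in the order C8, C5, C2, C1, with carbonyl groups at C5 and C1; C8 and C2 are drawn as stereocentres. Each reaction energy is taken between the separate, relaxed molecules of the two sides; the two levels differ in how the energy is computed, not in the structures: the geometries are those of B3LYP-D3(BJ)/def2-SVP; all energies are electronic energies in the gas phase. The reaction energy of this step is -26.2 kcal/mol at B3LYP/def2-SVP, -32.1 kcal/mol at B3LYP-D3(BJ)/def2-SVP; that is a shift of -5.9 kcal/mol. Within the class, over 52 counted steps, the same change of level shifts the reaction energy by -7.3 kcal/mol in the median, by -7.9 kcal/mol to -5.2 kcal/mol in eight of ten; this step is not among those counted; it lies inside that span. For a further step of this class, take 7.3 kcal/mol off its reaction energy at B3LYP/def2-SVP to estimate the one at B3LYP-D3(BJ)/def2-SVP, allowing 2.1 kcal/mol (how far that span reaches from its median); what the margin covers is the shift's spread among the counted steps, not the error of either level. For this step the rule yields -26.2 kcal/mol less 7.3 kcal/mol, that is -33.5 kcal/mol, against -32.1 kcal/mol at B3LYP-D3(BJ)/def2-SVP; the difference, 1.4 kcal/mol, is inside the margin.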